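`[CH2:4]=[O+:7][O-:9].Clc1ccc(CCCC[OH:3])cc1`

A methylene carbon, C4, sits on a positively charged oxygen, O7, which carries a negatively charged oxygen, O9. In the other reactant a hydroxyl oxygen, O3, with its hydrogen H3, stands at the end of a four-carbon chain, and that chain is attached to a benzene ring bearing a chlorine atom. The reaction as drawn is `[CH2:4]=[O+:7][O-:9].Clc1ccc(CCCC[OH:3])cc1>>Clc1ccc(CCCC[O:3][CH2:4][O:7][OH:9])cc1`.

The step drawn here, read from left to right, is an addition of the O-H bond of a single water or alcohol molecule across a carbonyl oxide, computed in the gas phase.

Partner A is `[CH2:4]=[O+:7][O-:9]`, which bears C4, O7 and O9, and partner B is `[OH:3]CCCCc1ccc(Cl)cc1`, which bears O3 and H3.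

Which bonds have to change? Comparing the two sides, C4-O3 forms, O9-H3 forms and O3-H3 breaks. C4-O7 drops to a single bond. In the product, the former H3 sits on O9 and the chain oxygen O3 sits on C4.

Does the path pass through an intermediate, or does it run without one? The path runs in one stage.

What do the reacting atoms look like at the saddle point? The optimised structure has 2.06 Å for C4-O3 and 1.56 Å for O9-H3 and 1.04 Å for O3-H3 at the transition state. At the ends of the path the structures show O3-H3 measuring 0.98 Å at the reactant end of the path and C4-O3 measuring 1.39 Å at the product end of the path.

For what comes next, by bond order is meant the Wiberg bond order in the IAO basis, by charge the IAO charge, at B3LYP-D3(BJ)/def2-SVP. How far has each bond come? C4-O3 has covered 30% of the way to its product bond order at the transition state, and O9-H3 has covered 14% of the way to its product bond order. At the transition state, O9-H3 and O3-H3 are about equally far along, and along the path O9-H3 and O3-H3 change together.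

Where between reactant and product does this point lie? The three forming and breaking bonds have made 19% of their change in bond order on average at the transition state, and the saddle point is early.

Which partner gives up charge on the way there? Partner B has given up 0.08 e of charge at the transition state, and partner A has taken up 0.08 e of charge at the transition state.

Now the energies: unless something else is named, barriers are counted from the complex of the two partners and given in electronic energy with zero-point energy, in the gas phase, at ωB97X-D/def2-TZVP//B3LYP-D3(BJ)/def2-SVP. What does it cost to bend each partner into shape? The electronic distortion energy of partner A at B3LYP-D3(BJ)/def2-SVP in the gas phase, 11.1 kcal/mol, is larger than that of partner B, 3.8 kcal/mol. Beside these costs stands an electronic interaction energy of -25.6 kcal/mol between the two distorted partners at the transition state at B3LYP-D3(BJ)/def2-SVP in the gas phase.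

How high is the climb? The step has a barrier that comes to 5.6 kcal/mol in electronic energy with zero-point energy above the complex of the two partners at ωB97X-D/def2-TZVP//B3LYP-D3(BJ)/def2-SVP in the gas phase.

And where does the step end? The calculation gives a -40.5 kcal/mol reaction energy in electronic energy with zero-point energy between the minima at the two ends of the path at ωB97X-D/def2-TZVP//B3LYP-D3(BJ)/def2-SVP in the gas phase.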